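`C[N-:8][N+:7]#[C:2]C(F)(F)F.CC[C:9]#[CH:1]`

A trifluoromethyl group sits on C2 and a methyl group on N8 of `C[N-:8][N+:7]#[C:2]C(F)(F)F`, an ethyl group sits on C9 of `CC[C:9]#[CH:1]`, and the other alkyne carbon, C1, carries a hydrogen; the product as drawn is `CC[c:9]1[c:2](C(F)(F)F)[n:7][n:8](C)[cH:1]1`. The step drawn here, read from left to right, is a 1,3-dipolar cycloaddition of a nitrile imine to an alkyne. In the nitrile imine, N7 bears the formal positive charge and N8 the formal negative charge, with a triple bond from N7 to C2 and a single bond from N7 to N8. The alkyne brings the triple bond C9-C1. Two bonds form: C2-C9 joins the carbon bearing the trifluoromethyl group to the carbon bearing the ethyl group, and N8-C1 joins the methylated nitrogen to the hydrogen-bearing alkyne carbon. At the saddle point the reacting atoms form a ring of five atoms. In the product, C2-N7 and C9-C1, triple bonds in the reactants, are ring bonds, and neither nitrogen carries a formal charge. Each barrier stands above the separated molecules; every barrier here is an electronic energy at B3LYP-D3(BJ)/def2-SVP; the geometries are those optimised in the gas phase, and a solvent model enters by single-point energies on them. This step's barrier stands at 4.1 kcal/mol in the gas phase and at 5.5 kcal/mol in a conductor-like polarizable continuum model of toluene; the shift with the change of medium is +1.4 kcal/mol. Across the 341 steps counted in this class, eight of ten shifts lie from +0.8 kcal/mol to +1.7 kcal/mol, around a median of +1.2 kcal/mol; this step is one of the counted; it lies within that span. With a further step of the class in view, to get the barrier in the conductor-like model of toluene, add 1.2 kcal/mol to the one in the gas phase, plus or minus 0.5 kcal/mol (so far does the span reach from its median); the margin is as wide as the shift scatters in the class and says nothing of a model's accuracy. For the step at hand, 4.1 kcal/mol plus 1.2 kcal/mol gives 5.3 kcal/mol; computed in the conductor-like model of toluene, the barrier is 5.5 kcal/mol; the gap, 0.2 kcal/mol, lies inside the margin; had nothing been added, 1.4 kcal/mol would lie between the two.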